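Our whiteboard carries a single step: `[CuH:3]<-1(<-[CH:2](CN(c2sc3cc(ccc3n2)Cl)S(=O)(=O)c2ccc(N)cc2)=[CH2:4]1)(<-[P](C)(C)C)<-[P](C)(C)C>>[Cu:3](<-[P](C)(C)C)(<-[P](C)(C)C)[CH2:4][CH2:2]CN(S(c1ccc(N)cc1)(=O)=O)c1sc2cc(ccc2n1)Cl`. By the drawing, C2-H3 forms, and Cu3-H3 and Cu3-C2 break. What happens here is the shift of a hydride from copper to the inner carbon of a bound alkene.

We read the starting complex first, and we begin at the metal. In the starting complex Cu3 carries two trimethylphosphine ligands. Alongside them, Cu3 carries H3 as a terminal hydride and holds the alkene C2-C4 side-on. C4 is the end carbon of that alkene, a methylene with no other substituent. C2 bears one hydrogen and the side chain, which leads to a sulfonamide nitrogen. That nitrogen carries a sulfonyl group with an aminophenyl ring, along with a chlorine-bearing fused ring system. None of this side chain changes its connections during the step.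

Now we read the product in the same way. Cu3 keeps its phosphines and has a sigma bond to C4, which makes this an alkyl copper complex. C2 has become a saturated carbon that carries the former H3, its original hydrogen, the side chain and C4.

The drawing leaves some questions open, and we put them on the board. Which way round does the addition run? The drawing fixed the direction of addition, the calculation did not find it, and the direction with Cu3 on C2 is not told here. Does the hydride have another possible target in this molecule? Whether the hydride would take another group of the molecule first was not examined. Which electronic state do we assign to the complex? All three points were calculated with paired spins, as a singlet.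

Before we write any values beside the drawing, we note their origin. A neural network potential named OrbMol v2 gave structures and energies; the potential was trained to reproduce ωB97M-V/def2-TZVPD, and geometries and energies carry a correction from a small network, which learned at that level from related steps but from none that leave copper on the end carbon.

We begin with the shape, following the moving hydrogen and then its neighbours. At the start Cu3-H3 is 1.58 Å, at the saddle point 1.62 Å. C2-H3 stands at 1.65 Å at the saddle. Cu3-C2 runs from 2.19 Å at the start to 2.12 Å at the saddle. At the start C2-C4 is 1.36 Å, at the saddle point 1.42 Å. Bond lengths at the end are left out, as too few were checked.

That leaves the energies to add to the board. The measure is gas-phase electronic energy, from the starting minimum. The hydride transfer faces a 7.9 kcal/mol barrier. A single initial conformer underlies the barrier. The second minimum sits 14.9 kcal/mol below the first. Electronic energies contain no zero-point energy, and a hydrogen moves in this step.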